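Look at what sits on the reacting atoms in `C[C:9](C)=[C:5]=O.CC(C)OC[C:7]#[CH:6]>>CC(C)OC[C:7]1=[CH:6][C:5](=O)[C:9]1(C)C`. As drawn, from left to right, this step is a [2+2] cycloaddition of a ketene with an alkyne to a cyclobutenone.

Which atom carries what? In the ketene, C9 bears two methyl groups and no hydrogen, and it is double-bonded to C5. C5 has two neighbours, C9 and the oxygen, with a double bond to each. In the alkyne, C6 is the terminal carbon and bears one hydrogen. C7 is the inner carbon of the triple bond and bears a methylene group; from that methylene an ether oxygen leads on to an isopropyl group. So four carbons react, two from each molecule: C5 and C9 from the ketene, C6 and C7 from the alkyne.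

Which bonds change? Two bonds form. The new bond C9-C7 joins the carbon with the two methyl groups to the carbon with the ether side chain. The new bond C5-C6 joins the carbonyl carbon to the carbon with the hydrogen. Two bonds already present change as well: C9-C5 drops to a single bond, and C6-C7 goes from a triple bond to a double bond. What about the carbon-oxygen double bond at C5? It is drawn double on both sides of the arrow, and the ether side chain is drawn unchanged as well.

What is new in the product? You now have a four-membered carbon ring. In it, C5 is a ketone carbon, C9 has four single bonds, two of them to its methyl groups, and the ring double bond runs between C6, with its hydrogen, and C7, with its side chain.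

On geometries from B3LYP-D3(BJ)/def2-SVP throughout: electronic energies in the gas phase, with barriers from the separated molecules. 25.9 kcal/mol at M06-2X/def2-TZVP, 25.3 kcal/mol at ωB97M-V/def2-TZVP: this step's barrier moves by -0.6 kcal/mol between the two. Over 33 steps of the class, computed alike, that change has a median of -0.8 kcal/mol; its middle eight tenths run from -1.4 kcal/mol to +0.3 kcal/mol: this step lies inside that span. What to allow for on a next step of this class computed alike: 1.1 kcal/mol around the barrier at M06-2X/def2-TZVP with the class's median added, as in eight of ten or more of these steps. On this step itself 25.9 kcal/mol with the median added gives 25.1 kcal/mol, 0.2 kcal/mol from the 25.3 kcal/mol at ωB97M-V/def2-TZVP: within that allowance; without the median added the miss is 0.6 kcal/mol; this step is one of the 33 steps counted.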